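For the step `C[Si](C)(C)[N:9]=[N+:4]=[N-:5].Cl[C:1]#[CH:2]>>C[Si](C)(C)[n:9]1[n:4][n:5][cH:2][c:1]1Cl`, how far apart do the barriers from two kinds of calculation lie, where does this step stand among its class, and what is to be allowed for on a next step of that class?

On the azide `C[Si](C)(C)[N:9]=[N+:4]=[N-:5]`, a trimethylsilyl group sits on N9, the nitrogen at one end of the chain N9-N4-N5, and N5 at the other end bears no group. On the alkyne `[CH:2]#[C:1]Cl`, a chlorine atom sits on C1 and a hydrogen atom on C2. The step drawn here, read from left to right, is a 1,3-dipolar cycloaddition of an azide to an alkyne.

In the azide, the silicon on N9 carries three methyl groups, N4 in the middle of the chain has a formal positive charge, and N5 has a formal negative charge. N9-N4 and N4-N5 are drawn as double bonds. C1-C2 is drawn as a triple bond, and the two ends of the alkyne differ, as do the two ends of the azide. Two bonds form, each between the two molecules: N9-C1 joins the nitrogen bearing silicon to the carbon bearing chlorine, and N5-C2 joins the unsubstituted end of the azide to the carbon bearing hydrogen. At the saddle point the reacting atoms form a ring of five atoms.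

The product `C[Si](C)(C)[n:9]1[n:4][n:5][cH:2][c:1]1Cl` holds a new five-membered ring of three nitrogens and two carbons, and N9-N4, N4-N5 and C1-C2 are now bonds of that ring. In it N9 bears the trimethylsilyl group, C1 the chlorine and C2 the hydrogen, while N4 and N5 bear no group, and no formal charge remains.

On geometries from B3LYP-D3(BJ)/def2-SVP throughout: electronic energies in the gas phase, with barriers from the separated molecules. At M06-2X/def2-TZVP this step's barrier is 24.5 kcal/mol, at ωB97M-V/def2-TZVP 21.9 kcal/mol: a move by -2.6 kcal/mol. Its class, 125 steps computed alike, has a median of -2.7 kcal/mol for that change, with eight of ten from -3.2 kcal/mol to -2.3 kcal/mol: this step lies inside that span. For a next step of this class computed alike: add the class's median to the barrier at M06-2X/def2-TZVP and allow for 0.5 kcal/mol: so near the sum came to the barrier at ωB97M-V/def2-TZVP in eight of ten or more of these steps. For this step the sum is 21.8 kcal/mol and the barrier at ωB97M-V/def2-TZVP 21.9 kcal/mol: 0.1 kcal/mol apart, within the allowance.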